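Bonds to make and break, by the labels in `CCC[CH2:9][OH:5].C[N:2]=[CH2:8]>>CCC[CH:9]=[O:5].C[NH:2][CH3:8]`: H9-C8 and H5-N2 form, H9-C9 and O5-H5 break. Keeping track of the hydrogens: H5 sits on O5 on the left and ends on N2, and H9 sits on C9 and ends on C8. C9-O5 rises to a double bond, and C8-N2 drops to a single bond. On the left stand `CCC[CH2:9][OH:5]` and `[CH2:8]=[N:2]C`, on the right `CCC[CH:9]=[O:5]` and `C[NH:2][CH3:8]`. The propyl chain on C9 and the methyl group on N2 carry no change in the drawing.

The step drawn here, read from left to right, is an uncatalysed transfer of two hydrogens from an alcohol to an imine.

Four bonds to hydrogen change in the step as drawn, and the drawing alone gives no energy for that. The saddle point and the minima on both sides were optimised at B3LYP-D3(BJ)/def2-SVP in gas phase, and every other level below is a single point on those structures. Open questions for later me: how high is the barrier at the level of the geometry? What is the reaction energy there? How far do the two numbers differ at each other level?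

What follows is electronic energy at B3LYP-D3(BJ)/def2-SVP in the gas phase, with each barrier counted from the separated molecules, wherever nothing else is named. For this step, the calculation finds an 18.2 kcal/mol barrier at B3LYP-D3(BJ)/def2-SVP in the gas phase, in electronic energy, above the separated molecules. Beside it I note a -10.1 kcal/mol reaction energy at B3LYP-D3(BJ)/def2-SVP in the gas phase, in electronic energy, between the separate, relaxed molecules of the two sides.

Now the other levels, one at a time, each written against the geometry's own. B3LYP/def2-SVP keeps the basis set and leaves out the dispersion term. The single point on the saddle point yields a 23.1 kcal/mol barrier at B3LYP/def2-SVP//B3LYP-D3(BJ)/def2-SVP in the gas phase, in electronic energy, above the separated molecules. Next to it goes a -10.2 kcal/mol reaction energy at B3LYP/def2-SVP//B3LYP-D3(BJ)/def2-SVP in the gas phase, in electronic energy, between the separate, relaxed molecules of the two sides. In electronic energy in the gas phase, the change from B3LYP-D3(BJ)/def2-SVP to B3LYP/def2-SVP//B3LYP-D3(BJ)/def2-SVP raises the barrier, counted from the separated molecules, by 4.9 kcal/mol.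

Then the basis set: B3LYP-D3(BJ)/def2-TZVP keeps the functional and its dispersion term and changes the basis set alone. The entry for the saddle point is a 22.9 kcal/mol barrier at B3LYP-D3(BJ)/def2-TZVP//B3LYP-D3(BJ)/def2-SVP in the gas phase, in electronic energy, above the separated molecules. Its partner entry is a -8.7 kcal/mol reaction energy at B3LYP-D3(BJ)/def2-TZVP//B3LYP-D3(BJ)/def2-SVP in the gas phase, in electronic energy, between the separate, relaxed molecules of the two sides. In electronic energy in the gas phase, the change from B3LYP-D3(BJ)/def2-SVP to B3LYP-D3(BJ)/def2-TZVP//B3LYP-D3(BJ)/def2-SVP raises the barrier, counted from the separated molecules, by 4.7 kcal/mol.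

Then another functional, ωB97X-D/def2-TZVP, on the basis set of the previous entry. For the saddle point I write down a 26.2 kcal/mol barrier at ωB97X-D/def2-TZVP//B3LYP-D3(BJ)/def2-SVP in the gas phase, in electronic energy, above the separated molecules. For the two sides I write down a -9.5 kcal/mol reaction energy at ωB97X-D/def2-TZVP//B3LYP-D3(BJ)/def2-SVP in the gas phase, in electronic energy, between the separate, relaxed molecules of the two sides. In electronic energy in the gas phase, the change from B3LYP-D3(BJ)/def2-SVP to ωB97X-D/def2-TZVP//B3LYP-D3(BJ)/def2-SVP raises the barrier, counted from the separated molecules, by 8.0 kcal/mol.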